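The structures as drawn are `C1(=C(N2[C@H:7](S(C1)(=O)=O)[C@@H](OC)C2=O)C(=O)O)COC(C)=O.C1([N:2](C(c2ccccc12)=O)[O:6])=O>>N12C(C(=O)O)=C(COC(=O)C)CS(=O)(=O)[C:7]1[C@@H](OC)C2=O.[OH:6][N:2]1C(=O)c2c(C1=O)cccc2`. The substrate is a fused bicycle of a four-membered lactam ring and a six-membered ring holding a sulfone group. The two rings share the lactam nitrogen and C7, which carries H7 and is bonded to the sulfone sulfur. In the phthalimide oxyl, O6 is bonded to N2 and carries the unpaired electron. The C7-H7 bond breaks and a new H7-O6 bond forms. As drawn, the step is a hydrogen atom transfer to the phthalimide N-oxyl radical.

The forecaster was given the drawings, the changing bonds, the method and what was asked, but no number. The forecaster reasoned that O6 would form a fairly weak bond to hydrogen; it reasoned that the driving force would come mostly from the weakness of the C7-H7 bond. It expected the lone pair of the lactam nitrogen to offer a radical at C7 some stabilisation, but it thought that pair was shared with the lactam carbonyl and the acrylate unit. The forecaster judged that the fused four-membered ring would resist flattening at C7. The sulfone should give little help and should withdraw electron density strongly, which should make H7 less hydridic and a poor polar match for the electrophilic oxyl. The forecaster concluded that these effects would lift the barrier above that of an ordinary alpha-amino position. For the transition state, the forecaster reasoned that an oxygen-hydrogen bond was intrinsically shorter than a carbon-hydrogen bond; it expected the H7-O6 distance to be the smaller of the two stretched distances.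

For the energies, the scale is gas-phase electronic energy, from the two partners' complex. The origin of energies and geometries is a neural network potential, OrbMol v2. The potential aims to copy ωB97M-V with def2-TZVPD. A small network trained on similar steps at the potential's target DFT level corrected the electronic energies.

This step carries a 15.7 kcal/mol reaction energy between the path's two minima, where the products remain together as one complex. Over the same step the calculation shows a barrier of 28.6 kcal/mol. The blind guess of 16.0 kcal/mol for the barrier lies 12.6 kcal/mol under the calculated value. Just one starting arrangement and conformer of the partners was followed.

Two lengths frame the transfer of H7: C7-H7 measuring 1.09 Å at the path's start and H7-O6 measuring 0.98 Å in the path's last minimum. Around O6, the optimised structures have an N2-O6 separation of 1.25 Å at the start of the path, N2-O6 measuring 1.32 Å at the saddle and N2-O6 measuring 1.36 Å at the product end of the path.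

The bond to O6 appears in the saddle point with H7-O6 of length 1.18 Å in the transition state. The guess of 1.22 Å for H7-O6 is 0.04 Å longer than the calculated value. The bond to C7 appears there with C7-H7 measuring 1.36 Å at the saddle. The guess of 1.32 Å for C7-H7 is 0.04 Å shorter than the calculated value. Electronic energies hold no zero-point energy, and a hydrogen moves in this step. The drawing leaves out a hydrogen bond from the former H7 to a bridging oxygen, present at the end.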